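Two bonds have to break in `C[C@@]1(C(F)(F)F)C[C@:3]2(C)[N:2]=[CH:6][C@H:7]1[N:8]=[N:5]2>>C[C@@]1(C(F)(F)F)C[C:3](C)=[N:2][CH:6]=[CH:7]1.[N:8]#[N:5]`: C3-N5 and N8-C7. C3-N2 rises to a double bond, and C7-C6 rises to a double bond, while C6-N2 drops to a single bond. N5-N8, a double bond on the left, ends as the triple bond of `N#N`.

The step drawn here, read from left to right, is a retro-Diels-Alder loss of dinitrogen from the bicyclic adduct of an azine and an alkene.

In `C[C@@:3]12C[C@@](C)(C(F)(F)F)[C@@H:7]([CH:6]=[N:2]1)[N:8]=[N:5]2`, the bridgehead atoms C3 and C7 are joined by three bridges of two atoms each. One bridge is N2 and C6, and another is N5 and N8. The third is a methylene group on C3 and a quaternary carbon on C7, and that quaternary carbon bears a methyl group and a trifluoromethyl group. C3 carries a methyl group of its own, and C7 carries a hydrogen. Removing the bridge of N5 and N8 leaves the other two bridges as one six-membered ring, that of `CC1=NC=C[C@](C)(C(F)(F)F)C1`. No bond at the quaternary carbon changes.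

How high is the saddle point between these structures, and how far do the numbers differ from level to level? How much energy separates the two sides of the step? The saddle point and the minima on both sides were optimised at B3LYP-D3(BJ)/def2-SVP, and every other level here is a single point on those geometries. The level is B3LYP-D3(BJ)/def2-SVP in the gas phase and the energies are given in electronic energy, unless something else is named; a barrier is counted from the reactant at its lowest located minimum.

The shifts come before the barriers themselves. Set against B3LYP-D3(BJ)/def2-SVP, ωB97X-D/6-311+G(d,p)//B3LYP-D3(BJ)/def2-SVP raises the barrier, counted from the reactant at its lowest located minimum, by 3.7 kcal/mol, both in electronic energy in the gas phase. For the remaining single-point level, set against B3LYP-D3(BJ)/def2-SVP, ωB97X-D/def2-TZVP//B3LYP-D3(BJ)/def2-SVP raises the barrier, counted from the reactant at its lowest located minimum, by 3.6 kcal/mol, both in electronic energy in the gas phase.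

The barriers themselves now stand in the same order of levels, beginning from the geometry's own. For this loss of `N#N` from the bicycle, on the geometries optimised at B3LYP-D3(BJ)/def2-SVP, the saddle point's and those of the minima on both sides, the barrier in electronic energy above the reactant at its lowest located minimum in the gas phase comes to 7.1 kcal/mol at B3LYP-D3(BJ)/def2-SVP, 10.8 kcal/mol at ωB97X-D/6-311+G(d,p) and 10.6 kcal/mol at ωB97X-D/def2-TZVP.

Now the two ends of the step, with `C[C@@]12C[C@@](C)(C(F)(F)F)[C@@H](C=N1)N=N2` on one side and `CC1=NC=C[C@](C)(C(F)(F)F)C1` and `N#N` on the other. The calculation gives the step a -33.9 kcal/mol reaction energy in electronic energy between the separate, relaxed molecules of the two sides at B3LYP-D3(BJ)/def2-SVP in the gas phase. Next comes a -36.5 kcal/mol reaction energy in electronic energy between the separate, relaxed molecules of the two sides at ωB97X-D/6-311+G(d,p)//B3LYP-D3(BJ)/def2-SVP in the gas phase. Last comes a -38.4 kcal/mol reaction energy in electronic energy between the separate, relaxed molecules of the two sides at ωB97X-D/def2-TZVP//B3LYP-D3(BJ)/def2-SVP in the gas phase.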